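Question: for the addition of `CCC(C)=[N+]=[N-]` to `C=CC`, describe the step from its structures and state how the computed barrier differs among the levels applied to the same stationary points.

Answer. In `CC[C:6](C)=[N+:7]=[N-:5]`, C6 carries a methyl group and an ethyl group and is double-bonded to N7, which bears the formal positive charge. N5, the terminal nitrogen, bears the formal negative charge. In `C[CH:3]=[CH2:4]`, C3 carries a methyl group and one hydrogen, while C4 is an unsubstituted methylene end. The product `CC[C@:6]1(C)[N:7]=[N:5][CH2:4][C@@H:3]1C` is a ring of five atoms as drawn, in which the substituted carbon atoms C6 and C3 are neighbours and the methylene carbon is attached to nitrogen.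

Two bonds are new: C6-C3 forms and N5-C4 forms. C6-N7 drops to a single bond, and C3-C4 drops to a single bond. At the saddle point the reacting atoms make up a ring of five atoms. The saddle point and the minima on both sides were optimised at B3LYP-D3(BJ)/def2-SVP in the gas phase; every other level named below is a single point on those structures.

How high is the barrier, and what does each change of level do to it? A convention comes before any energy: unless something else is named, an energy here is an electronic energy at B3LYP-D3(BJ)/def2-SVP in the gas phase, and a barrier is counted from the separated molecules.

The shifts are taken by level name, beginning with the one that shares its functional name with the geometry's own level. Here, in electronic energy in the gas phase, the change from B3LYP-D3(BJ)/def2-SVP to B3LYP/6-31G(d)//B3LYP-D3(BJ)/def2-SVP raises the barrier, counted from the separated molecules, by 6.8 kcal/mol (this shift includes the effect of dropping the dispersion correction). Next come the two levels that share another functional name, in two basis sets. With the basis set of the geometry, in electronic energy in the gas phase, the change from B3LYP-D3(BJ)/def2-SVP to ωB97X-D/def2-SVP//B3LYP-D3(BJ)/def2-SVP raises the barrier, counted from the separated molecules, by 2.8 kcal/mol. With the other basis set, in electronic energy in the gas phase, the change from B3LYP-D3(BJ)/def2-SVP to ωB97X-D/6-311+G(d,p)//B3LYP-D3(BJ)/def2-SVP raises the barrier, counted from the separated molecules, by 2.8 kcal/mol. For the remaining level, in electronic energy in the gas phase, the change from B3LYP-D3(BJ)/def2-SVP to ωB97M-V/def2-TZVP//B3LYP-D3(BJ)/def2-SVP raises the barrier, counted from the separated molecules, by 3.4 kcal/mol.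

What, then, are the barriers themselves? The starting value is an 11.2 kcal/mol barrier in electronic energy above the separated molecules at B3LYP-D3(BJ)/def2-SVP in the gas phase. The single point named at the head of the shifts yields an 18.0 kcal/mol barrier in electronic energy above the separated molecules at B3LYP/6-31G(d)//B3LYP-D3(BJ)/def2-SVP in the gas phase. The next level in the order has a 14.0 kcal/mol barrier in electronic energy above the separated molecules at ωB97X-D/def2-SVP//B3LYP-D3(BJ)/def2-SVP in the gas phase. Its partner in the other basis set comes out with a 14.1 kcal/mol barrier in electronic energy above the separated molecules at ωB97X-D/6-311+G(d,p)//B3LYP-D3(BJ)/def2-SVP in the gas phase. The remaining single point leaves a 14.6 kcal/mol barrier in electronic energy above the separated molecules at ωB97M-V/def2-TZVP//B3LYP-D3(BJ)/def2-SVP in the gas phase.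

What does the step release or cost between the two sides? The geometry's own level returns a reaction energy of -34.2 kcal/mol in electronic energy between the separate, relaxed molecules of the two sides at B3LYP-D3(BJ)/def2-SVP in the gas phase. The other four follow in the same order, starting with a reaction energy of -29.5 kcal/mol in electronic energy between the separate, relaxed molecules of the two sides at B3LYP/6-31G(d)//B3LYP-D3(BJ)/def2-SVP in the gas phase. Then the calculation has a reaction energy of -42.0 kcal/mol in electronic energy between the separate, relaxed molecules of the two sides at ωB97X-D/def2-SVP//B3LYP-D3(BJ)/def2-SVP in the gas phase. After it stands a reaction energy of -41.0 kcal/mol in electronic energy between the separate, relaxed molecules of the two sides at ωB97X-D/6-311+G(d,p)//B3LYP-D3(BJ)/def2-SVP in the gas phase. The list closes with a reaction energy of -40.8 kcal/mol in electronic energy between the separate, relaxed molecules of the two sides at ωB97M-V/def2-TZVP//B3LYP-D3(BJ)/def2-SVP in the gas phase.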